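Bonds to make and break in `COC(OC)[N+:4]([B-:1](Cl)(Cl)[CH2:9][CH:7]=[CH2:8])=[CH2:5]>>COC(OC)[N:4]([B:1](Cl)Cl)[CH2:5][CH2:8][CH:7]=[CH2:9]`: C8-C5 forms, C9-B1 breaks.

As drawn, from left to right, this step is a transfer of the allyl group from boron to the imine carbon within the adduct of an allylborane with an imine, over a ring of six, giving an aminoborane.

Around these two, the drawing moves the double bonds: C7-C9 rises to a double bond, C8-C7 drops to a single bond and N4-C5 drops to a single bond. What sits on the reacting atoms? B1 carries two chlorines and a formal minus charge. N4 carries a formal plus charge and a carbon with two methoxy groups. C5 and C8 are both methylene ends of double bonds, and C9 is a methylene on boron. In the product both formal charges are gone, and N4 stands between B1, C5 and the carbon with the two methoxy groups.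

Open questions for my later self: how long are C8-C5 and C9-B1 at the saddle point? Which of the two has come further there? Do the two joining carbons change their charges on the way up? How high is the saddle point, and where does the step end?

Charges are IAO charges and bond orders are Wiberg bond orders in the IAO basis, at B3LYP-D3(BJ)/def2-SVP.

At the saddle point the six reacting atoms lie as a boat. The optimised structure has lengths of 2.04 Å for C8-C5 and 1.82 Å for C9-B1 at the transition state. The ends of the path give the scale, with C9-B1 at 1.62 Å at the reactant end of the path and C8-C5 at 1.54 Å at the product end of the path. Bond orders at the saddle point are a C8-C5 bond order of 0.49 at the transition state and a C9-B1 bond order of 0.64. Counted as progress, C8-C5 stands at 49% of its change in bond order, and C9-B1 stands at 30% of its change in bond order. At the transition state, C9-B1 is less advanced than C8-C5. On average the two forming and breaking bonds stand at 40% of their change in bond order at the transition state, and the saddle point is early. Along the path the bonds change in one stage.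

Now the two joining carbons. For the imine carbon, compare -0.03 e on C5 at the reactant end of the path with -0.09 e on C5 at the transition state. For its partner, compare -0.30 e on C8 at the reactant end of the path with -0.30 e on C8 at the transition state.

Now the height. Unless the sentence names something else, read every energy as electronic energy at ωB97M-V/def2-TZVP on geometries from B3LYP-D3(BJ)/def2-SVP in the gas phase and every barrier as measured from the minimum at the reactant end of the path. The calculation gives a 14.9 kcal/mol barrier above the minimum at the reactant end of the path, in electronic energy at ωB97M-V/def2-TZVP//B3LYP-D3(BJ)/def2-SVP in the gas phase. What does a continuum solvent do to this barrier? Going from the gas phase to the SMD (solvation model based on density) continuum model of acetonitrile at B3LYP-D3(BJ)/def2-SVP, in electronic energy, raises the barrier, counted from the reactant at its lowest located minimum, by 1.4 kcal/mol. In the calculation the step ends at a -22.4 kcal/mol reaction energy between the minima at the two ends of the path, in electronic energy at ωB97M-V/def2-TZVP//B3LYP-D3(BJ)/def2-SVP in the gas phase.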